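The forecaster could see the two structures, the bonds that change, the level and the medium. It could see no number at all. I begin where it began, with the drawing: `C[C:1]1=[CH:7][C@@H:6](C)[N:3]=[N:9][CH2:8]1>>C[C:1](/[CH:7]=[CH:6]/C)=[CH2:8].[N:3]#[N:9]`.

The step drawn here, read from left to right, is a retro-Diels-Alder loss of dinitrogen from a 3,6-dihydropyridazine to a diene.

I read the ring first. It has six atoms, four carbons and two nitrogens. C1 carries a methyl group and a double bond to C7. C6 carries a methyl group and a hydrogen. C8 is a methylene. N3 and N9 are joined by a double bond. Two bonds break: C6-N3 and C8-N9. C6-C7 rises to a double bond. C1-C8 rises to a double bond. C7-C1 drops to a single bond. N9-N3 rises to a triple bond. That is the drawing, and I commit to it before going on.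

Now the forecast, made from these structures alone. The forecaster reasoned that dinitrogen should be an exceptionally stable fragment to lose and that the diene should gain conjugation. It concluded that the step should be strongly exothermic. The forecaster expected an early transition state from that drive. It expected both carbon-nitrogen bonds to be stretched at that saddle. The forecaster reasoned that partial radical or cationic character should sit better on the methyl-bearing C6 than on the methylene C8. It expected C6-N3 to be the longer bond, with C8-N9 a little shorter. The forecaster thought the climb should be paid for by the contraction of the nitrogen-nitrogen bond while two bonds cleave. It guessed one figure for that barrier and one length for each bond.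

I leave the guessing here and go to the calculation. The level is PBE0-D3(BJ)/def2-SVP//B3LYP-D3(BJ)/def2-SVP in the gas phase and the energies are given in electronic energy, unless something else is named; a barrier is counted from the minimum at the reactant end of the path.

I want the overall balance next. The loss of dinitrogen here comes with a reaction energy in electronic energy between the minima at the two ends of the path at PBE0-D3(BJ)/def2-SVP//B3LYP-D3(BJ)/def2-SVP in the gas phase that comes to -22.8 kcal/mol.

My next question is the height of the pass. The calculation gives a 13.8 kcal/mol barrier in electronic energy above the minimum at the reactant end of the path at PBE0-D3(BJ)/def2-SVP//B3LYP-D3(BJ)/def2-SVP in the gas phase. The blind forecast of 32.0 kcal/mol for the barrier in electronic energy above the minimum at the reactant end of the path at PBE0-D3(BJ)/def2-SVP//B3LYP-D3(BJ)/def2-SVP in the gas phase came out 18.2 kcal/mol too high.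

Now the geometry of the two breaking bonds. I take C6-N3 now. It goes from C6-N3 measuring 1.51 Å at the reactant end of the path to C6-N3 measuring 1.86 Å at the transition state. The forecast of 2.15 Å for C6-N3 came out 0.29 Å too long.

The other bond is next. It goes from C8-N9 measuring 1.50 Å at the reactant end of the path to C8-N9 measuring 1.82 Å at the transition state. The forecast of 2.02 Å for C8-N9 came out 0.20 Å too long.

I set the two side by side. C8-N9 at the transition state, 1.82 Å, is shorter than C6-N3, 1.86 Å.

Length is one measure. I add a second one, bond order. The bond orders are of Wiberg's kind, in the IAO basis and the charges are IAO charges, at B3LYP-D3(BJ)/def2-SVP. The bond order of C6-N3 at the transition state, 0.56, and that of C8-N9, 0.60, are about the same.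

I look at the carbon frame next. Here I find a bond order of 1.27 for C6-C7 at the transition state, then a bond order of 1.25 for C1-C8. The nitrogen pair shows a bond order of 2.35 for N9-N3. The bond drawn double in the ring shows a bond order of 1.55 for C7-C1.

What of the timing? The path has a single stage. Along the path C6-N3 and C8-N9 change together. The two bonds show a synchronicity of 0.96 at the transition state. At the transition state, C6-N3 and C8-N9 are about equally far along.

One question remains. How far along the path do the two bonds stand? C6-N3 stands at 40% of its change in bond order at the transition state, and C8-N9 stands at 37% of its change in bond order. The two breaking bonds have made 39% of their change in bond order on average. The blind forecast that the transition state would be early holds: the transition state is early. This step's reaction energy is better taken from ωB97M-V/def2-TZVP, which on the same geometries gives -34.8 kcal/mol.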